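`[Cl:1][C:6][Cl:4].COc1ccc(C(C)(C)[C:7]#[CH:2])cc1`

At C6 the drawing shows two chlorine atoms, Cl1 and Cl4, and no further substituent. At C2 it shows one hydrogen atom. C7, the neighbour of C2, carries a carbon atom that bears two methyl groups and a para-methoxyphenyl ring. The whole reaction as drawn is `[Cl:1][C:6][Cl:4].COc1ccc(C(C)(C)[C:7]#[CH:2])cc1>>COc1ccc(C(C)(C)[C:7]2=[CH:2][C@@:6]2([Cl:1])[Cl:4])cc1`. As drawn, from left to right, this step is an addition of a singlet carbene to an alkyne (a cyclopropene forms).

On the left stand two separate molecules. One is dichlorocarbene, `[Cl:1][C:6][Cl:4]`: a single carbon, C6, with two bonds, both to chlorine, and no formal charge. The other is the terminal alkyne `[CH:2]#[C:7]C(C)(C)c1ccc(OC)cc1`, in which C2 and C7 are joined by a triple bond. On the right stands one molecule, the cyclopropene `COc1ccc(C(C)(C)[C:7]2=[CH:2][C:6]2([Cl:1])[Cl:4])cc1`. Two bonds form in this step, C6-C2 and C6-C7, and they are the new bonds of the product side. C2, C6 and C7 make up a three-membered ring in this product. The link between C2 and C7, a triple bond on the left, is drawn as a double bond within that ring. C6 is the ring carbon with four single bonds, two to its ring partners and two to chlorine. No drawn bond breaks, and every atom of both reactants stands in the product.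

Reaction energies are differences between the separate, relaxed molecules of the two sides; all energies are electronic energies in the gas phase; the two levels differ in how the energy is computed, not in the structures: the geometries are those of B3LYP-D3(BJ)/def2-SVP. This step's reaction energy reads -67.5 kcal/mol at B3LYP/def2-SVP and -74.9 kcal/mol at B3LYP-D3(BJ)/def2-SVP; the shift is -7.4 kcal/mol. Over 239 counted steps of this class, the shift has its median at -4.7 kcal/mol; -7.8 kcal/mol to -3.3 kcal/mol holds eight of ten; this step, one of those counted, lies inside that span. On a further step of the class, its reaction energy at B3LYP/def2-SVP less 4.7 kcal/mol stands for the one at B3LYP-D3(BJ)/def2-SVP, allowing 3.1 kcal/mol, as far as that span reaches from the median; the margin tells how well the one level can stand in for the other in this class, not how accurate either is. Worked on this step, -67.5 kcal/mol less 4.7 kcal/mol makes -72.2 kcal/mol; the value computed at B3LYP-D3(BJ)/def2-SVP is -74.9 kcal/mol; the difference, 2.7 kcal/mol, is inside the margin. B3LYP-D3(BJ)/def2-SVP puts this step's reaction energy too low: on the same geometries ωB97M-V/def2-TZVP gives -68.9 kcal/mol.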